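In `N#C[CH:10]=[CH2:2]` the reacting carbons are C10 and C2. C10 carries a cyano group and one hydrogen, while C2 is a plain methylene end. The other molecule, `FC(F)(F)[C:3](=[O:6])[O:5][OH:7]`, is a peroxy acid: a trifluoromethyl group sits on the carbonyl carbon C3, which is double-bonded to O6 and single-bonded to O5. O5 is joined to O7, and O7 bears H7.

Which bonds must change to reach `N#C[C@H:10]1[CH2:2][O:7]1` and `[O:5]=[C:3]([OH:6])C(F)(F)F`? The outer oxygen O7 ends in a three-membered ring of the product, so C2-O7 forms and C10-O7 forms. O7 leaves its old neighbours: O7-O5 breaks and O7-H7 breaks. The hydrogen is taken up by the carbonyl oxygen, so H7-O6 forms. As drawn, C2-C10 drops to a single bond, O5-C3 rises to a double bond, and C3-O6 drops to a single bond. Three bonds form and two break, all in the same step.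

Where do the geometries come from, and how are the energies counted? For what comes next, the level is B3LYP-D3(BJ)/def2-SVP in the gas phase and the energies are given in electronic energy, unless something else is named; a barrier is counted from the separated molecules. The saddle point and the minima on both sides were optimised there; each other level is a single point on those structures.

How high is the barrier, and how much does the number depend on the level that is asked? The shifts come before the barriers themselves.

What does the same hybrid with another basis set and no dispersion term do? In the calculation, set against B3LYP-D3(BJ)/def2-SVP, B3LYP/6-31G(d)//B3LYP-D3(BJ)/def2-SVP raises the barrier, counted from the separated molecules, by 1.2 kcal/mol, both in electronic energy in the gas phase.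

What does the next level do to the number? Here, set against B3LYP-D3(BJ)/def2-SVP, M06-2X/6-311+G(d,p)//B3LYP-D3(BJ)/def2-SVP raises the barrier, counted from the separated molecules, by 13.6 kcal/mol, both in electronic energy in the gas phase.

And the remaining level? For this one, set against B3LYP-D3(BJ)/def2-SVP, ωB97X-D/def2-TZVP//B3LYP-D3(BJ)/def2-SVP raises the barrier, counted from the separated molecules, by 12.0 kcal/mol, both in electronic energy in the gas phase.

What are the barriers themselves, in the same order of levels? With the saddle point and the minima on both sides kept as optimised at B3LYP-D3(BJ)/def2-SVP, the barrier in electronic energy above the separated molecules in the gas phase comes to 14.0 kcal/mol at B3LYP-D3(BJ)/def2-SVP, 15.2 kcal/mol at B3LYP/6-31G(d), 27.6 kcal/mol at M06-2X/6-311+G(d,p) and 26.0 kcal/mol at ωB97X-D/def2-TZVP.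

How much energy separates the two sides of the step? At the geometry's own level the computed answer is a reaction energy in electronic energy between the separate, relaxed molecules of the two sides at B3LYP-D3(BJ)/def2-SVP in the gas phase that comes to -45.5 kcal/mol. The single points come next, beginning with a reaction energy in electronic energy between the separate, relaxed molecules of the two sides at B3LYP/6-31G(d)//B3LYP-D3(BJ)/def2-SVP in the gas phase that comes to -43.7 kcal/mol. Then comes a reaction energy in electronic energy between the separate, relaxed molecules of the two sides at M06-2X/6-311+G(d,p)//B3LYP-D3(BJ)/def2-SVP in the gas phase that comes to -53.1 kcal/mol. The series closes with a reaction energy in electronic energy between the separate, relaxed molecules of the two sides at ωB97X-D/def2-TZVP//B3LYP-D3(BJ)/def2-SVP in the gas phase that comes to -48.8 kcal/mol.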